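`Cl[C:1]#[N+:4][O-:7].CC(C)N(C)[C:3]#[N:6]`

A chlorine atom sits on C1 and a nitrogen bearing a methyl and an isopropyl group sits on C3 in the reaction `Cl[C:1]#[N+:4][O-:7].CC(C)N(C)[C:3]#[N:6]>>CC(C)N(C)[c:3]1[o:7][n:4][c:1](Cl)[n:6]1`. The step drawn here, read from left to right, is a 1,3-dipolar cycloaddition of a nitrile oxide to a nitrile. The nitrile oxide `Cl[C:1]#[N+:4][O-:7]` is a chain of three heavy atoms beyond its chlorine: C1 is triply bonded to N4, and N4 is singly bonded to O7. Formal charges stand on two of these atoms, plus on N4 and minus on O7. Chlorine is the one substituent on C1, and O7 is bonded to N4 alone. The nitrile `CC(C)N(C)[C:3]#[N:6]` is a cyanamide: C3 is triply bonded to N6 and singly bonded to the amino nitrogen, which carries the methyl and isopropyl groups. N6 is the terminal atom of this molecule and bears no substituent. No hydrogen stands on C1, N4, O7, C3 or N6. Two bonds form. C1-N6 joins the chlorine-bearing carbon of the nitrile oxide to the terminal nitrogen of the nitrile, and O7-C3 joins the oxygen of the nitrile oxide to the amino-bearing carbon. C1-N4, a triple bond as drawn, drops to a double bond, and N6-C3, also triple as drawn, drops to a double bond. What is new in the product is a five-membered ring of O7, N4, C1, N6 and C3, drawn with no formal charge: C1 now bears chlorine between N4 and N6, and C3 bears the amino group between O7 and N6. Barriers from the separated molecules, in electronic energy, in the gas phase, on geometries optimised at B3LYP-D3(BJ)/def2-SVP. This step's barrier is 9.9 kcal/mol at B3LYP/def2-SVP and 5.2 kcal/mol at B3LYP-D3(BJ)/def2-SVP: it moves by -4.7 kcal/mol. Its class, 63 steps computed alike, has a median of -4.9 kcal/mol for that change, with eight of ten from -5.7 kcal/mol to -4.2 kcal/mol: this step lies inside that span. The barrier at B3LYP/def2-SVP with the class's median added came within 0.8 kcal/mol of the barrier at B3LYP-D3(BJ)/def2-SVP in eight of ten or more of these steps: allow for as much on a next step of the class. On this step itself 9.9 kcal/mol with the median added gives 5.0 kcal/mol, 0.2 kcal/mol from the 5.2 kcal/mol at B3LYP-D3(BJ)/def2-SVP: within that allowance; without the median added the miss is 4.7 kcal/mol; this step is one of the 63 steps counted.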